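Which bonds have to be made and broken in `N#Cc1ccc([C@@:4]2(C(F)(F)F)[CH2:2][C:5](=O)[O:7]2)cc1>>N#Cc1ccc([C:4](C(F)(F)F)=[CH2:2])cc1.O=[C:5]=[O:7]`, and what happens to its barrier between two kinds of calculation?

The bonds C2-C5 and C4-O7 have to break, while C2-C4 and O7-C5 each rise to a double bond. As drawn, from left to right, this step is a loss of carbon dioxide from a beta-lactone ([2+2] cycloreversion to an alkene).

Look at the reactant `N#Cc1ccc([C@@:4]2(C(F)(F)F)[CH2:2][C:5](=O)[O:7]2)cc1` atom by atom. It has a four-membered ring made of C4, C2, C5 and O7: C4 is bonded to C2, C2 to C5, C5 to O7, and O7 back to C4. C5 is the carbonyl carbon of the ring, and it carries a doubly bonded oxygen outside the ring. C2 is a methylene carbon with two hydrogens, standing between C4 and C5. O7 is the ring oxygen, held by single bonds to C4 and C5.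

C4 carries the substituents. It bears a trifluoromethyl group and a benzene ring with a cyano group para to C4, which leaves C4 with four bonds and no hydrogen. C4 is also the one stereocentre of the reactant. The cyano group, the trifluoromethyl group and the benzene ring keep all their bonds in this step.

The two bonds that break share no atom, so the ring comes apart into a C2-C4 fragment and an O7-C5 fragment. The first fragment is the alkene `[CH2:2]=[C:4](c1ccc(C#N)cc1)C(F)(F)F`, with a double bond between C4 and the methylene end C2, and with no stereocentre. The second is carbon dioxide, `O=[C:5]=[O:7]`, in which C5 bears O7 and the former carbonyl oxygen, each by a double bond.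

Both barriers are electronic energies in the gas phase, counted from the reactant at its lowest located minimum, on geometries from B3LYP-D3(BJ)/def2-SVP. This step's barrier reads 47.6 kcal/mol at M06-2X/def2-TZVP and 47.3 kcal/mol at ωB97M-V/def2-TZVP, a move by -0.3 kcal/mol. Eight of ten of the 166 steps of its class computed alike show a move between -1.2 kcal/mol and 0.0 kcal/mol, with a median of -0.6 kcal/mol: this step lies inside that span. What to allow for on a next step of this class computed alike: 0.6 kcal/mol around the barrier at M06-2X/def2-TZVP with the class's median added, as in eight of ten or more of these steps. On this step itself 47.6 kcal/mol with the median added gives 47.0 kcal/mol, 0.3 kcal/mol from the 47.3 kcal/mol at ωB97M-V/def2-TZVP: within that allowance.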